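Student: In this rearrangement a cyano group and a hydrogen both change places, so what does the molecule look like on the way from one side to the other?

Tutor: Let us begin at the reactant end, with every bond still as drawn. The reactant is `C[C:2](C[C:5](O)=[O:8])([C:7]#N)[OH:9]`. C2 carries a methyl group, the hydroxyl oxygen O9 with its hydrogen H9, the cyano carbon C7, and a methylene group. That methylene group links C2 to the acid carbon C5, which bears a hydroxyl group of its own and the carbonyl oxygen O8. The product is `C[C:2](C[C:5](O)([OH:8])[C:7]#N)=[O:9]`. Compare the two and you can read off the changes. C2-C7 breaks and C5-C7 forms, so the cyano group moves from one carbon to the other. O9-H9 breaks and O8-H9 forms, so the hydrogen moves from one oxygen to the other. C2-O9 rises to a double bond, which leaves a ketone at C2, and C5-O8 drops to a single bond, which leaves C5 with two hydroxyl groups and the cyano group. The reacting atoms C2, C7, C5, O8, H9 and O9 close a ring of six atoms at the transition state.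

That leaves the questions that the drawings cannot answer. Where on the path does the transition state lie? How high is it? Does the cyano group let go of C2 and take hold of C5 at one time, or one after the other? And how does the hydrogen move in relation to that?

Two conventions before we walk: by bond order is meant the Wiberg bond order in the IAO basis. Also, the level is B3LYP-D3(BJ)/def2-SVP in the gas phase and the energies are given in electronic energy, unless something else is named; a barrier is counted from the minimum at the reactant end of the path.

Now go to the middle of the path and look at two things: how C7 stands between its two carbons, and how H9 stands between its two oxygens. The calculation finds that 50% into the stretch of the path in which the bonds change, the electronic energy at B3LYP-D3(BJ)/def2-SVP in the gas phase stands at 53.3 kcal/mol above the minimum at the reactant end of the path; C5-C7 is 2.39 Å long (bond order 0.17), O8-H9 is 1.13 Å long (0.50), C2-C7 is 2.35 Å long (0.22), O9-H9 is 1.32 Å long (0.34).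

As for the place of the saddle point, the transition state comes at 51% of the stretch of the path in which the bonds change. The climb up to it comes out of the calculation as a barrier in electronic energy above the minimum at the reactant end of the path at B3LYP-D3(BJ)/def2-SVP in the gas phase that comes to 53.3 kcal/mol. On the same geometries the second method gives a barrier in electronic energy above the minimum at the reactant end of the path at ωB97M-V/def2-TZVP//B3LYP-D3(BJ)/def2-SVP in the gas phase that comes to 55.3 kcal/mol.

Next, move on toward the product end and look again at the same four bonds, above all at the distance from C7 to each carbon. In the calculation, 75% into the stretch of the path in which the bonds change, the electronic energy at B3LYP-D3(BJ)/def2-SVP in the gas phase stands at 43.9 kcal/mol above the minimum at the reactant end of the path; C5-C7 is 2.05 Å long (bond order 0.54), O8-H9 is 1.01 Å long (0.69), C2-C7 is 2.59 Å long (0.03), O9-H9 is 1.60 Å long (0.15).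

What remains is the sequence. For the two bonds to the hydrogen, along the path O9-H9 and O8-H9 change together. For the two bonds to the cyano carbon, along the path C5-C7 lags behind C2-C7.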